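`O=c1o[cH:5][cH:8][cH:6][cH:7]1.COC(=O)[C:2](NC(C)=O)=[CH2:1]`

Which bonds have to be made and broken among C1, C2, C5, C6, C7 and C8? Read them off the reaction as drawn: `O=c1o[cH:5][cH:8][cH:6][cH:7]1.COC(=O)[C:2](NC(C)=O)=[CH2:1]>>COC(=O)[C@@:2]1(NC(C)=O)[C@@H:7]2C(=O)O[C@@H:5]([CH:8]=[CH:6]2)[CH2:1]1`. As drawn, from left to right, this step is a Diels-Alder reaction of a 2-pyrone with an alkene.

What stands on the left? One molecule is the pyrone, a six-membered ring of one oxygen and five carbons. Besides its carbonyl carbon, the ring holds four carbons, which run C5, C8, C6, C7 in sequence. The other molecule is the alkene, with a double bond between C2 and C1.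

What sits at the reacting atoms? C5 bears the ring oxygen and one hydrogen, and C7 bears the carbonyl carbon and one hydrogen. C1 is a methylene end with two hydrogens. C2 bears the methyl ester group and the nitrogen of the acetamido group.

What is new on the right? C7-C2 forms, and C5-C1 forms. These are the two new bonds, and they join the two molecules into one. What is gone? As drawn, no bond breaks: every pair of atoms bonded on the left stays bonded on the right. Double bonds are what you lose. C2-C1 drops to a single bond, C7-C6 drops to a single bond, and C8-C5 drops to a single bond. C6-C8 rises to a double bond.

And the product? It is a bicyclic lactone with C7 and C5 as its bridgeheads. Three bridges of two atoms each link them: C6 and C8, C2 and C1, and the ring oxygen with the carbonyl carbon. The drawing gives a defined configuration at C2, C5 and C7.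

By reaction energy is meant the difference between the separate, relaxed molecules of the two sides; the energies are electronic, in the gas phase; only the level of the energy changes: the geometries are those of B3LYP-D3(BJ)/def2-SVP. The reaction energy of this step is -21.9 kcal/mol at M06-2X/def2-TZVP, -26.9 kcal/mol at ωB97M-V/def2-TZVP; that is a shift of -5.0 kcal/mol. For this class (317 counted steps), the same change of level shifts the reaction energy by -4.1 kcal/mol in the median, by -4.7 kcal/mol to -3.5 kcal/mol in eight of ten; this step, one of those counted, lies under that span. As to a further step of the class, the reaction energy at ωB97M-V/def2-TZVP is estimated as the one at M06-2X/def2-TZVP less 4.1 kcal/mol, usually to within 0.6 kcal/mol, as far as that span reaches from the median; it is the shift's spread that the margin measures: how near either level comes to the true value is another matter. Worked on this step, -21.9 kcal/mol less 4.1 kcal/mol makes -26.0 kcal/mol, against -26.9 kcal/mol at ωB97M-V/def2-TZVP, a gap of 0.9 kcal/mol, outside the margin.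

How often such an estimate holds was counted on some computed cases of the class; for further cases it may hold less often.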